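Reading the groups off the drawing, the step is `C[C:3](CC(F)F)([CH3:5])[N+:8](C)(C)[O-:7]>>C[C:3](CC(F)F)=[CH2:5].C[N:8](C)[OH:7]`.

The step drawn here, read from left to right, is a Cope elimination.

On the left stands one molecule, `C[C:3](CC(F)F)([CH3:5])[N+:8](C)(C)[O-:7]`, an amine oxide. N8 carries a formal plus charge and is bonded to two methyl groups, to C3 and to O7, which carries a formal minus charge. C3 has no hydrogen: besides N8 it holds C5, a further methyl group and a methylene group that leads on to a carbon with two fluorines and one hydrogen. C5 is a methyl carbon, and H5 is one of its three hydrogens. On the right stand two neutral molecules. One is the alkene `C[C:3](CC(F)F)=[CH2:5]`, with C5 as its methylene end and C3 as the inner alkene carbon, which bears the methyl group and the fluorinated chain. The other is the hydroxylamine `C[N:8](C)[OH:7]`, with two methyl groups on N8 and a hydroxyl group made up of O7 and the former H5. Two bonds are gone on the product side: H5-C5 and C3-N8. The new bond is H5-O7, as H5 passes from C5 to O7. C5-C3 rises to a double bond.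

The two levels differ in how the energy is computed, not in the structures: the geometries are those of B3LYP-D3(BJ)/def2-SVP; reaction energies are differences between the separate, relaxed molecules of the two sides; all energies are electronic energies in the gas phase.

For this step the calculation gives a reaction energy of -5.2 kcal/mol at B3LYP/def2-SVP and of 4.8 kcal/mol at B3LYP-D3(BJ)/def2-SVP: the reaction energy shifts by +10.0 kcal/mol; so the reaction energy changes sign with the level.

Over 81 counted steps of this class, the same change of level shifts the reaction energy by +8.3 kcal/mol in the median, by +6.8 kcal/mol to +10.5 kcal/mol in eight of ten; among those counted, this step lies inside that span.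

For a further step in this class, the reaction energy at B3LYP-D3(BJ)/def2-SVP is estimated as the one at B3LYP/def2-SVP plus 8.3 kcal/mol; 2.2 kcal/mol is the margin, that span's farthest reach from its median; it is the shift's spread that the margin measures: how near either level comes to the true value is another matter.

This step by the rule: -5.2 kcal/mol plus 8.3 kcal/mol comes to 3.1 kcal/mol, where B3LYP-D3(BJ)/def2-SVP gives 4.8 kcal/mol, a gap of 1.7 kcal/mol, inside the margin; taken over unchanged, the value at B3LYP/def2-SVP would lie 10.0 kcal/mol from the one at B3LYP-D3(BJ)/def2-SVP.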